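Which bonds have to be made and broken in `CO[B:8](OC)[CH2:3]/[CH:5]=[CH:4]/C.C[CH:2]=[O:6]>>CO[B:8](OC)[O:6][C@@H:2](C)[C@@H:4](C)[CH:5]=[CH2:3]`, and what is each molecule on the two sides?

The step drawn here, read from left to right, is an allylboration of an aldehyde.

Two bonds have to form, C4-C2 and B8-O6, and one has to break, C3-B8. Two molecules stand on the left. The first is a boronic ester: B8 carries two methoxy groups and the methylene carbon C3. From C3 the chain runs to C5, which is double-bonded to C4, and C4 bears a methyl group and a hydrogen; this double bond is drawn trans. The second molecule is acetaldehyde, whose carbonyl carbon C2 bears a methyl group and a hydrogen and is double-bonded to O6.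

One molecule stands on the right, a borate ester in which B8 carries three oxygens: those of the two methoxy groups and O6. O6-C2 drops to a single bond, and so does C4-C5, while C5-C3 rises to a double bond. C3 is now the methylene end of a vinyl group on C4. C2 bears O6, a methyl group, a hydrogen and C4; C4 bears C2, a methyl group, a hydrogen and C5. Both are stereocentres, each drawn with a defined configuration.

The geometries come from B3LYP-D3(BJ)/def2-SVP and stay the same at both levels; all energies are electronic energies in the gas phase; reaction energies are differences between the separate, relaxed molecules of the two sides. This step's reaction energy reads -43.0 kcal/mol at B3LYP-D3(BJ)/def2-SVP and -37.7 kcal/mol at B3LYP-D3(BJ)/def2-TZVP, a shift of +5.3 kcal/mol. For this class (98 counted steps), the shift has a median of +6.1 kcal/mol, eight of ten from +5.1 kcal/mol to +6.9 kcal/mol; this step, one of those counted, lies inside that span. For a further step in this class, its reaction energy at B3LYP-D3(BJ)/def2-SVP plus 6.1 kcal/mol stands for the one at B3LYP-D3(BJ)/def2-TZVP, with a margin of 1.0 kcal/mol (how far that span reaches from its median); the margin tells how well the one level can stand in for the other in this class, not how accurate either is. Applied to this step, the rule turns -43.0 kcal/mol into -36.9 kcal/mol (plus 6.1 kcal/mol); the value computed at B3LYP-D3(BJ)/def2-TZVP is -37.7 kcal/mol, 0.8 kcal/mol away, inside the margin.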